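Question: for the closure of `C/C=C(O)/C=C/N` to `CC1C(O)=CC1N`, what did a forecast from the structures alone say about the barrier, the length of the new bond and the position of the transition state, and what does the calculation give?

The forecaster could see the two drawn structures, the list of bonds that change, and the level and medium to be used. It could see no energy, no distance and no bond order. With labels the step is `C/[CH:3]=[C:6](O)/[CH:5]=[CH:7]/N>>C[CH:3]1[C:6](O)=[CH:5][CH:7]1N`. The chain of four carbon atoms runs C3, C6, C5, C7. C3 bears the methyl group, C6 the hydroxy group and C7 the amino group. C7-C3 forms, so a ring of four atoms closes. C6-C3 drops to a single bond, C6-C5 rises to a double bond, and C5-C7 drops to a single bond.

The forecaster reasoned that only one bond is made and none is formally broken. The cost should then come from twisting the two chain ends out of conjugation and from bending the chain into a small ring. The forecaster thought that the amino and hydroxy groups would polarize the chain, and that this should bring the barrier somewhat below that of the unsubstituted diene. The forecaster held that none of the groups would ease the cost of the small ring in the product, so that the closure should remain uphill. From an uphill closure it expected a late transition state. It also expected the new bond to be already fairly short there.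

Now the geometry. The calculation finds a transition state in which the reacting atoms make up the ring of four, with a single imaginary frequency of 388i cm-1. The calculation gives a C7-C3 distance of 2.15 Å at the transition state, and then a C7-C3 distance of 1.60 Å at the product end of the path. As for the course of the path, along the path the bonds change in one stage.

How far have the bonds changed at that point? For what comes next, by bond order is meant the Wiberg bond order in the IAO basis, by charge the IAO charge, at B3LYP-D3(BJ)/def2-SVP. The calculation gives C7-C3 with a bond order of 0.51 at the transition state, and C7-C3 stands at 52% of its change in bond order. Around the ring it gives C6-C3 with a bond order of 1.24, C6-C5 with a bond order of 1.53 and C5-C7 with a bond order of 1.21. On the two chain ends the calculation puts -0.22 e on C3 and 0.02 e on C7. The same two atoms carry -0.22 e on C3 at the reactant end of the path and 0.00 e on C7.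

How high is the climb? A word on conventions: energies are given in electronic energy at ωB97M-V/def2-TZVP//B3LYP-D3(BJ)/def2-SVP in the gas phase, unless something else is named, and a barrier is counted from the minimum at the reactant end of the path. The calculation gives a barrier of 34.4 kcal/mol in electronic energy above the minimum at the reactant end of the path at ωB97M-V/def2-TZVP//B3LYP-D3(BJ)/def2-SVP in the gas phase. For the whole step it gives a reaction energy of 9.1 kcal/mol in electronic energy between the minima at the two ends of the path at ωB97M-V/def2-TZVP//B3LYP-D3(BJ)/def2-SVP in the gas phase.

The verdicts, item by item. On the new bond: the blind forecast of 2.15 Å for C7-C3 at the transition state came out exactly right, which counts as a hit. On the height of the climb: the blind forecast of 37.0 kcal/mol for the barrier in electronic energy above the minimum at the reactant end of the path at ωB97M-V/def2-TZVP//B3LYP-D3(BJ)/def2-SVP in the gas phase came out 2.6 kcal/mol too high. On where the saddle point lies along the path: the blind forecast that the transition state would be late does not hold: the saddle point is central.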